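`[C-:9]#[O+:6].C[N:3](C)[C:7](=O)NN`

Question: which bonds change in the step below, what is its barrier in each of two kinds of calculation, where does it stand among steps of its kind, and what should be allowed for on a next step of that kind? C7 carries a carbonyl oxygen, the dimethylamino nitrogen N3 and a hydrazine chain, and it meets C9, the carbon of carbon monoxide, which has the formal negative charge while O6 has the formal positive one: `[C-:9]#[O+:6].C[N:3](C)[C:7](=O)NN>>C[N:3](C)[C:9](=[O:6])[C:7](=O)NN`. Sorted by what happens to the bonds, this step stands with steps that start from two molecules, from a public data set, recomputed alike, in which likewise a carbon-carbon bond forms, a carbon-nitrogen bond forms, a carbon-nitrogen bond breaks and a carbon-oxygen triple bond becomes a double bond. The class takes in which changing bonds share an atom and leaves out all else in a structure; in size the members go up to 10 non-hydrogen atoms. The first molecule is carbon monoxide, with C9 bonded to O6 alone. The second is a semicarbazide. N3 bears two methyl groups and C7, and has no hydrogen on it. The chain on C7 is a nitrogen with one hydrogen, joined to a terminal amino nitrogen. C9-C7 forms and N3-C9 forms, N3-C7 breaks, and C9-O6, triple as drawn, becomes a double bond. At the saddle point N3, C7 and C9 make up a ring of three atoms, and O6 lies outside it. The product `C[N:3](C)[C:9](=[O:6])[C:7](=O)NN` has a new carbon-carbon bond between two carbonyl carbons: C9 now bears O6, N3 and C7, and C7 bears its oxygen, the hydrazine chain and C9. Counted from the separated molecules: electronic energies, gas phase, geometries from B3LYP-D3(BJ)/def2-SVP throughout. This step's barrier is 58.2 kcal/mol at B3LYP-D3(BJ)/def2-SVP and 65.1 kcal/mol at ωB97M-V/def2-TZVP: it moves by +6.9 kcal/mol. Of its class 68 steps are computed alike: for them that move has a median of +8.7 kcal/mol, and eight of ten lie between +6.4 kcal/mol and +11.5 kcal/mol: this step lies inside that span. What carries over to a next step computed alike is the barrier at B3LYP-D3(BJ)/def2-SVP plus the class's median, with an allowance of 2.8 kcal/mol, as an estimate of the barrier at ωB97M-V/def2-TZVP: the sum lay that near in eight of ten or more of the steps counted. If nothing is added, this step's barrier at B3LYP-D3(BJ)/def2-SVP is 6.9 kcal/mol off the one at ωB97M-V/def2-TZVP; the sum with the median, 66.9 kcal/mol, is 1.8 kcal/mol off, within the allowance. This step is one of the 68 steps counted.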